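`CC(C)(C)[S@@H+:6][Si-:4](C)C>>CC(C)(C)[S:6][SiH:4](C)C`

`C[Si-:4](C)[S@@H+:6]C>>C[SiH:4](C)[S:6]C`

Each of the two reactions drawn here, read from left to right, is a shift of a hydrogen from sulfur to silicon in the Lewis adduct of a silylene with a single thiol molecule, the second half of the insertion into the S-H bond, computed in the gas phase.

Both reactions share one reacting core. In each reactant a silicon atom, Si4, carries two methyl groups and a formal negative charge, and it is bonded to a sulfur atom, S6, which carries a formal positive charge and the hydrogen H6. In both reactions the bond Si4-H6 forms and the bond S6-H6 breaks; Si4-S6 is drawn as a single bond on both sides. The drawn products carry no formal charges. The one group that is changed stands directly on S6, an atom that loses a bond: S6 bears a tert-butyl group in the tert-butyl member and a methyl group in the methyl member. The product of the tert-butyl member is a neutral molecule in which Si4 holds the former H6, its two methyl groups and S6, and S6 holds the tert-butyl group; the product of the methyl member has a methyl group on S6 in that place.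

All barriers here are electronic energies in the gas phase; two barriers that lie 1.0 kcal/mol or less apart count as too close to call; the geometries come from B3LYP-D3(BJ)/def2-SVP for both levels; the two barriers have the same kind of zero: the reactant at its lowest located minimum. The barriers at B3LYP-D3(BJ)/def2-SVP are 13.1 kcal/mol for the tert-butyl member and 9.7 kcal/mol for the methyl member, a gap of 3.4 kcal/mol with the methyl member as the lower. At B3LYP-D3(BJ)/def2-TZVP the barrier is 13.6 kcal/mol for the tert-butyl member and 10.4 kcal/mol for the methyl member: the two lie 3.2 kcal/mol apart, and the methyl member has the lower barrier. The change from B3LYP-D3(BJ)/def2-SVP to B3LYP-D3(BJ)/def2-TZVP moves the tert-butyl member's barrier by +0.5 kcal/mol and the methyl member's by +0.7 kcal/mol; the gap between the two, counted as the methyl member's barrier less the tert-butyl member's, changes from -3.4 kcal/mol to -3.2 kcal/mol, by 0.2 kcal/mol. Among 123 counted pairs that 117 reactions of the class form, barriers move by 1.3 kcal/mol in the median, gaps by 0.2 kcal/mol, each taken without its sign; in eight of ten pairs the gap moves by 0.4 kcal/mol at most; where the gap is called at B3LYP-D3(BJ)/def2-SVP, in 50 pairs, the order holds at B3LYP-D3(BJ)/def2-TZVP in 41, turns in none and is too close to call in 9; this pair is among those counted. When a further pair of the class is taken up, what the gap is at B3LYP-D3(BJ)/def2-SVP serves as the estimate at B3LYP-D3(BJ)/def2-TZVP, and eight of ten stay within 0.4 kcal/mol of that; against a gap's 0.2 kcal/mol, a barrier's own median move is 1.3 kcal/mol: twice as much or more; what is counted is what the change of level does to a pair's gap, not the error of either level. Here the gap moves by 0.2 kcal/mol, which is within the allowance of 0.4 kcal/mol; the order of the two holds, with the methyl member the lower at B3LYP-D3(BJ)/def2-SVP as at B3LYP-D3(BJ)/def2-TZVP.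

How often such an estimate holds was counted on some computed cases of the class; for further cases it may hold less often.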